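Reading the left side: `C=C/[CH:5]=[N+:3](/C)[O-:2]` has a vinyl group and a hydrogen on C5, which is double-bonded to N3. N3 carries a methyl group and O2, with a formal plus on N3 and a formal minus on O2. The partner `O=C/[CH:9]=[CH:4]/C(F)(F)F` has a double bond C4-C9, with the formyl group on C9 and the trifluoromethyl group on C4. The right side is `C=C[C@@H:5]1[N:3](C)[O:2][C@H:9](C=O)[C@H:4]1C(F)(F)F`. C5-C4 forms and O2-C9 forms, so C5, N3, O2, C9 and C4 end up in a five-membered ring. C5-N3 drops to a single bond, and so does C4-C9. The step drawn here, read from left to right, is a 1,3-dipolar cycloaddition of a nitrone to an alkene.

The transition state here is exo, with formyl as the reference group, and s-cis; its reacting atoms form a ring of five atoms. The saddle point and the minima on both sides were optimised at B3LYP-D3(BJ)/def2-SVP in the gas phase, and every other level below is a single point on those geometries. How high is the barrier at this saddle point? How much of that number belongs to the level? Convention for these notes: unless something else is named, an energy here is an electronic energy at B3LYP-D3(BJ)/def2-SVP in the gas phase and a barrier is counted from the separated molecules.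

Shifts go down here before the barriers. Staying on the basis set of the geometry's own level, in electronic energy in the gas phase, the change from B3LYP-D3(BJ)/def2-SVP to ωB97X-D/def2-SVP//B3LYP-D3(BJ)/def2-SVP moves the barrier, counted from the separated molecules, by 0.6 kcal/mol: the two values count as about the same. Next, the same name of functional with the other basis set: in electronic energy in the gas phase, the change from B3LYP-D3(BJ)/def2-SVP to ωB97X-D/6-311+G(d,p)//B3LYP-D3(BJ)/def2-SVP raises the barrier, counted from the separated molecules, by 5.5 kcal/mol. Then the level that differs in both functional and basis set: in electronic energy in the gas phase, the change from B3LYP-D3(BJ)/def2-SVP to M06-2X/def2-TZVP//B3LYP-D3(BJ)/def2-SVP raises the barrier, counted from the separated molecules, by 7.3 kcal/mol.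

Now the barriers themselves, in that order. The anchor is a barrier that comes to 2.8 kcal/mol in electronic energy above the separated molecules at B3LYP-D3(BJ)/def2-SVP in the gas phase. Beside it goes a barrier that comes to 3.4 kcal/mol in electronic energy above the separated molecules at ωB97X-D/def2-SVP//B3LYP-D3(BJ)/def2-SVP in the gas phase. The next entry in my notes is a barrier that comes to 8.3 kcal/mol in electronic energy above the separated molecules at ωB97X-D/6-311+G(d,p)//B3LYP-D3(BJ)/def2-SVP in the gas phase. The list closes with a barrier that comes to 10.1 kcal/mol in electronic energy above the separated molecules at M06-2X/def2-TZVP//B3LYP-D3(BJ)/def2-SVP in the gas phase.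

And how much energy separates the two sides of the step? The anchor here is a -26.8 kcal/mol reaction energy in electronic energy between the separate, relaxed molecules of the two sides at B3LYP-D3(BJ)/def2-SVP in the gas phase. Beside it goes a -35.7 kcal/mol reaction energy in electronic energy between the separate, relaxed molecules of the two sides at ωB97X-D/def2-SVP//B3LYP-D3(BJ)/def2-SVP in the gas phase. The next entry is a -30.3 kcal/mol reaction energy in electronic energy between the separate, relaxed molecules of the two sides at ωB97X-D/6-311+G(d,p)//B3LYP-D3(BJ)/def2-SVP in the gas phase. The list closes with a -30.9 kcal/mol reaction energy in electronic energy between the separate, relaxed molecules of the two sides at M06-2X/def2-TZVP//B3LYP-D3(BJ)/def2-SVP in the gas phase.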